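How high is the barrier of the step `CO[B:9](OC)[C:3](C)(C)[C:6](C#N)=[O:8]>>CO[B:9](OC)[O:8][C:6](C#N)=[C:3](C)C`, and what does its transition state look like?

The forecaster thought that the two methoxy groups on B9 would partly satisfy the empty orbital of boron. That boron should be only moderately electrophilic, and this should raise the barrier and still keep the step feasible.

The drawing fixes what has to change. On the left, B9 carries two methoxy groups and is bonded to C3. C3 carries two methyl groups and is joined to the carbonyl carbon C6, which also bears the cyano group. On the right, B9 is bonded to O8, and C3 and C6 are joined by a double bond. So B9-O8 forms and B9-C3 breaks, C3-C6 rises to a double bond, and C6-O8 drops to a single bond. Both methoxy groups stay on B9, both methyl groups stay on C3, and the cyano group stays on C6.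

The step drawn here, read from left to right, is a 1,3-shift of boron from carbon to oxygen in an alpha-boryl ketone.

The forecaster reasoned that the two methyl groups on C3 would make the leaving carbon tertiary and would stabilize the developing alkene. It argued that the cyano group on C6 would lower the basicity of O8 somewhat. It thought that the same group would strongly stabilize the forming double bond through conjugation. The product should benefit from exchanging a weaker boron-carbon bond for a much stronger boron-oxygen bond. The forecaster judged that the step should be clearly exothermic and that the transition state should not sit very late.

The forecaster pictured one cyclic arrangement of B9, C3, C6 and O8 with no intermediate. It judged that this arrangement would cost energy and that the pull toward the product and a well-polarized carbonyl would offset part of that cost. From this balance the forecaster inferred a single figure for the barrier. B9-C3 should be stretched well beyond its normal length at the transition state, and B9-O8 should still be long. The forecaster concluded that the bond orders would be roughly half made and half broken and that the transition state would be central.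

Now the calculation. The setting, unless another is named: enthalpy, ωB97M-V/def2-TZVP//B3LYP-D3(BJ)/def2-SVP, the gas phase, with a barrier measured from the minimum at the reactant end of the path. For the overall step it gives a reaction energy that comes to -20.9 kcal/mol in enthalpy between the minima at the two ends of the path at ωB97M-V/def2-TZVP//B3LYP-D3(BJ)/def2-SVP in the gas phase.

Does a continuum medium move the climb? The barrier, counted from the reactant at its lowest located minimum, moves by 0.6 kcal/mol on the way from the gas phase into the SMD (solvation model based on density) continuum model of acetonitrile, at B3LYP-D3(BJ)/def2-SVP, in electronic energy: the two values count as about the same. Next, the barrier, counted from the reactant at its lowest located minimum, moves by 0.4 kcal/mol on the way from the gas phase into the SMD (solvation model based on density) continuum model of toluene, at B3LYP-D3(BJ)/def2-SVP, in electronic energy: the two values count as about the same.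

How high is the climb itself? On the geometries optimised at B3LYP-D3(BJ)/def2-SVP, the saddle point's and those of the minima on both sides, the barrier in enthalpy above the minimum at the reactant end of the path in the gas phase comes to 27.4 kcal/mol at B3LYP-D3(BJ)/def2-SVP, 27.7 kcal/mol at B3LYP-D3(BJ)/6-31G(d), 29.0 kcal/mol at M06-2X/6-311+G(d,p), 29.0 kcal/mol at ωB97X-D/def2-TZVP and 27.8 kcal/mol at ωB97M-V/def2-TZVP. The blind forecast of 18.0 kcal/mol for the barrier in enthalpy above the minimum at the reactant end of the path at ωB97M-V/def2-TZVP//B3LYP-D3(BJ)/def2-SVP in the gas phase proved 9.8 kcal/mol too low.

What do the two bonds to boron look like at the top of the climb? The one to carbon has a B9-C3 distance of 1.61 Å at the reactant end of the path and then a B9-C3 distance of 1.88 Å at the transition state. The forecast of 1.90 Å for B9-C3 proved 0.02 Å too long, which counts as a hit.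

On the oxygen side the path ends at a B9-O8 distance of 1.39 Å at the product end of the path, and the transition state has a B9-O8 distance of 1.65 Å at the transition state. The forecast of 1.78 Å for B9-O8 proved 0.13 Å too long, which counts as a hit.

What charges do the reacting atoms carry on the way up? The charges are IAO charges and the bond orders are of Wiberg's kind, in the IAO basis, at B3LYP-D3(BJ)/def2-SVP. The boron atom appears as B9 with a charge of 0.49 e at the reactant end of the path and B9 with a charge of 0.53 e at the transition state. The carbon that loses it appears as C3 with a charge of -0.15 e at the reactant end of the path and C3 with a charge of -0.12 e at the transition state. The oxygen that receives it appears as O8 with a charge of -0.36 e at the reactant end of the path and O8 with a charge of -0.35 e at the transition state.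

How do the bonds move along the way? Along the path the bonds change in one stage. The two bonds to boron stand at a bond order of 0.57 for B9-O8 at the transition state and a bond order of 0.51 for B9-C3. The carbon-carbon and carbon-oxygen bonds of the old carbonyl unit stand at a bond order of 1.21 for C3-C6 and a bond order of 1.39 for C6-O8. In terms of progress, B9-O8 has covered 56% of the way to its product bond order, and B9-C3 has covered 42% of the way to its product bond order. The two forming and breaking bonds have made 49% of their change in bond order on average. The blind forecast that the transition state would be central holds: the transition state is central.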